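Start at the reactant end of the path, where no bond has started to change, and take the two molecules one at a time. Written with labels, the step you are looking at is `C[C:2]#[N+:7][C-:3](C)C.CN(C)C(=O)[C:4]#[N:1]>>CN(C)C(=O)[C:4]1=[N:1][C:3](C)(C)[N:7]=[C:2]1C`. In `C[C:2]#[N+:7][C-:3](C)C`, C2 carries a methyl group and is triply bonded to N7, and N7 bears the formal plus charge. N7 is also joined to C3, which bears the formal minus charge and two methyl groups. In `CN(C)C(=O)[C:4]#[N:1]`, C4 carries the dimethylamide group and is triply bonded to N1. The step drawn here, read from left to right, is a 1,3-dipolar cycloaddition of a nitrile ylide to a cyano group.

Now read the right-hand side. You see two new bonds, C2-C4 and C3-N1. C4 and N1 are the two atoms of the cyano group, and C2 and C3 are the two ends of the chain C2, N7, C3. Each new bond runs from one end of that chain to one atom of the cyano group. The product, `C[C:2]1=[N:7][C:3](C)(C)[N:1]=[C:4]1C(=O)N(C)C`, holds a five-membered ring. Walk around that ring and you pass C4, N1, C3, N7 and C2, then come back to C4. C3 keeps its two methyl groups, C2 its methyl group and C4 the dimethylamide group. C4-N1 and C2-N7 are each drawn triple on the left and double on the right.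

Before you walk the path, take the terms of the account. Here the level is B3LYP-D3(BJ)/def2-SVP in the gas phase, energies are told in electronic energy and a barrier is measured from the complex of the two partners, save where something else is named. For the bonds, the bond orders are of Wiberg's kind, in the IAO basis.

Keep your eye on the distance from C2 to C4 and the distance from C3 to N1. At 24% of the stretch of the path in which the bonds change, the electronic energy at B3LYP-D3(BJ)/def2-SVP in the gas phase is 5.6 kcal/mol above the complex of the two partners, with C2-C4 at 2.42 Å (bond order 0.15), C3-N1 at 2.68 Å (0.08).

Where does the transition state lie? The transition state is reached at 33% of the stretch of the path in which the bonds change.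

Is that early or late? Early or late is judged here by the bond orders: on average the two forming bonds have come 17% of their way at the transition state (early under 40%, late over 60%), which makes it early; the place on the way, in per cent of the stretch, is a second measure.

And how high is it? The calculation gives a barrier that comes to 5.9 kcal/mol in electronic energy above the complex of the two partners at B3LYP-D3(BJ)/def2-SVP in the gas phase, and beside it stands a barrier that comes to 7.3 kcal/mol in electronic energy above the complex of the two partners at ωB97M-V/def2-TZVP//B3LYP-D3(BJ)/def2-SVP in the gas phase. The path runs in one stage.

Now look again at the same two pairs of atoms, C2 with C4 and C3 with N1, on the other side of the transition state. At 97% of the stretch of the path in which the bonds change, the electronic energy at B3LYP-D3(BJ)/def2-SVP in the gas phase is 39.3 kcal/mol below the complex of the two partners, with C2-C4 at 1.53 Å (bond order 0.99), C3-N1 at 1.67 Å (0.87).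

From the point at 97% of that stretch the energy has 16.1 kcal/mol yet to fall to the minimum at the product end of the path. The whole path has a reaction energy of -55.4 kcal/mol in electronic energy between the minima at the two ends of the path at B3LYP-D3(BJ)/def2-SVP in the gas phase.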